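In `CC(C)/[C:7](=[CH:8]/[CH-:9][N+:3]#[C:4]C)[CH3:6]>>CC(C)[C:7](/[CH:8]=[CH:9]\[N:3]=[CH:4]\C)=[CH2:6]`, C4 carries a methyl group and stands in a triple bond to N3, which bears the positive formal charge. C9, with the negative formal charge, joins N3 to C8. C8 is doubly bonded to C7, and C7 carries an isopropyl group and the methyl group C6, whose hydrogen H6 is the atom that moves.

As drawn, from left to right, this step is a [1,6] shift of hydrogen from a methyl group, cis to the dipole on the far carbon of the vinyl group, to the nitrile carbon of a C-vinyl nitrile ylide, giving a 2-azatriene.

The H6-C6 bond breaks and the H6-C4 bond forms. In the same step C6-C7 rises to a double bond, C7-C8 drops to a single bond, C8-C9 rises to a double bond and N3-C4 drops to a double bond. How high is the saddle point between the two ends? Which number carries the name of barrier once the kind of energy changes? And from where is the count made?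

A height needs a convention. Throughout, unless the sentence names something else, read every energy as electronic energy at ωB97M-V/def2-TZVP on geometries from B3LYP-D3(BJ)/def2-SVP in the gas phase and every barrier as measured from the reactant at its lowest located minimum. The calculation puts the step at a 15.1 kcal/mol barrier in electronic energy above the reactant at its lowest located minimum at ωB97M-V/def2-TZVP//B3LYP-D3(BJ)/def2-SVP in the gas phase.

What do the vibrations do to this number? The zero-point term gives a 12.9 kcal/mol barrier in electronic energy with zero-point energy above the reactant at its lowest located minimum at ωB97M-V/def2-TZVP//B3LYP-D3(BJ)/def2-SVP in the gas phase. The barrier, counted from the reactant at its lowest located minimum, falls by 2.2 kcal/mol when electronic energy with zero-point energy takes the place of electronic energy at B3LYP-D3(BJ)/def2-SVP in the gas phase.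

The enthalpy of activation is the difference in enthalpy between the transition state and the reactant, the heat taken up at constant pressure in reaching the saddle point. For this hydrogen shift it comes out as a 12.0 kcal/mol barrier in enthalpy above the reactant at its lowest located minimum at ωB97M-V/def2-TZVP//B3LYP-D3(BJ)/def2-SVP in the gas phase. The barrier, counted from the reactant at its lowest located minimum, falls by 3.1 kcal/mol when enthalpy takes the place of electronic energy at B3LYP-D3(BJ)/def2-SVP in the gas phase.

What remains once free energy enters? Next comes a 14.5 kcal/mol barrier in free energy (harmonic, 1 atm) above the reactant at its lowest located minimum at ωB97M-V/def2-TZVP//B3LYP-D3(BJ)/def2-SVP in the gas phase. The barrier, counted from the reactant at its lowest located minimum, moves by 0.6 kcal/mol when free energy (harmonic, 1 atm) takes the place of electronic energy at B3LYP-D3(BJ)/def2-SVP in the gas phase: the two values count as about the same. The treatment of the low modes then brings a 14.2 kcal/mol barrier in free energy (low modes after Grimme, 1 atm) above the reactant at its lowest located minimum at ωB97M-V/def2-TZVP//B3LYP-D3(BJ)/def2-SVP in the gas phase.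

Does the standard state move these values? The harmonic treatment now has a 14.5 kcal/mol barrier in free energy (harmonic, 1 M) above the reactant at its lowest located minimum at ωB97M-V/def2-TZVP//B3LYP-D3(BJ)/def2-SVP in the gas phase. The treatment of the low modes has a 14.2 kcal/mol barrier in free energy (low modes after Grimme, 1 M) above the reactant at its lowest located minimum at ωB97M-V/def2-TZVP//B3LYP-D3(BJ)/def2-SVP in the gas phase.

That leaves the start of the count. The path itself begins at a minimum of its own. For that start the calculation holds a 13.5 kcal/mol barrier in electronic energy above the minimum at the reactant end of the path at ωB97M-V/def2-TZVP//B3LYP-D3(BJ)/def2-SVP in the gas phase.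

Where does the step lead? The path closes with a reaction energy of -24.5 kcal/mol in electronic energy between the minima at the two ends of the path at ωB97M-V/def2-TZVP//B3LYP-D3(BJ)/def2-SVP in the gas phase. Beside it stands a reaction energy of -18.1 kcal/mol in electronic energy between the minima at the two ends of the path at B3LYP-D3(BJ)/def2-SVP in the gas phase.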